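Take what the forecaster could see: the structures, the bonds that change and the question asked. What could it not see? Any number from the calculation. You start from the same drawing: `O=C1CCN([c:3]2cc(C(C)(C)C)[c:8]([cH:4][cH:5]2)[O:11][C:7]([CH:2]=[CH2:9])(C)C)C(=O)N1>>[C:8]1(C(=C[C:3](=[CH:5][C@H:4]1[CH2:9][CH:2]=[C:7](C)C)N1C(NC(=O)CC1)=O)C(C)(C)C)=[O:11]`. This is the Claisen rearrangement of an allyl aryl ether.

Read the two sides with me. In the reactant, O11 joins the ring carbon C8 to C7, and C7 carries two methyl groups and the vinyl group made of C2 and C9. The ring neighbours of C8 are C4, which bears a hydrogen, and a carbon bearing a tert-butyl group. C7-O11 breaks and C9-C4 forms. In the product, C8 is a carbonyl carbon, C4 carries the new chain, C2-C7 rises to a double bond and C9-C2 becomes a single bond.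

What should the barrier be? The forecaster reasoned that the ring must give up its aromatic character, and that this would make the step costly. It expected the two methyl groups on C7 to weaken the carbon-oxygen bond and to stabilise positive, allyl-like character at that end. It also expected the tert-butyl group to destabilise the reactant. The forecaster concluded that these features should bring the barrier down, with the two methyl groups adding some cost of their own.

And the transition state? The forecaster pictured a phenoxy and dimethylallyl pair held together, with bond breaking running ahead of bond making. It reasoned that the tertiary centre would stretch C7-O11 strongly. It expected C9-C4 to remain long because the step should still have to pay for disrupting the ring and the new bond should form late.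

Now to the calculation. The energies and coordinates come from a neural network potential named OrbMol v2. Barriers count from the reactant-side minimum, as gas-phase electronic energy.

How high is the climb? The computation gives a 35.4 kcal/mol barrier. The blind forecast of 29.0 kcal/mol for the barrier ended up 6.4 kcal/mol too low. Next comes a 6.3 kcal/mol reaction energy, between the path's two minima. The barrier is that of a single starting conformer.

Now look at the bonds around the ring. GFN2-xTB gave the bond orders, of Wiberg's kind. Around C8 you find a bond order of 1.45 for O11-C8 in the transition structure and a bond order of 1.20 for C8-C4. Around C5 come a bond order of 1.30 for C4-C5 and a bond order of 1.51 for C5-C3. Around C2 stand a bond order of 1.40 for C2-C7 and a bond order of 1.51 for C9-C2. The two bonds drawn as breaking and forming carry a bond order of 0.25 for C7-O11 and a bond order of 0.30 for C9-C4.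

What about the lengths? Take the carbon-oxygen bond: the reactant has C7-O11 at 1.45 Å at the start of the path, and the saddle point has C7-O11 of length 2.17 Å at the saddle point. The forecast of 2.35 Å for C7-O11 ended up 0.18 Å too long. The forming bond remains. The product has C9-C4 measuring 1.56 Å at the end of the path, and the saddle point has C9-C4 at 2.21 Å at the saddle point. The forecast of 2.50 Å for C9-C4 ended up 0.29 Å too long. The potential imitates ωB97M-V/def2-TZVPD. To match DFT on similar steps, the energy of the saddle point was lowered by three tenths of a kcal/mol.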